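I start with what is drawn. The reactant is `O=[C:4]1[O:7][CH2:2][CH:6]1O`. It has a ring of four atoms: C4, O7, C2 and C6. C4 carries a carbonyl oxygen outside the ring. C6 carries a hydroxyl group. C2 is a methylene carbon, joined to O7 on one side and to C6 on the other.

Now the products. I see `O[CH:6]=[CH2:2]` and `O=[C:4]=[O:7]`. So the ring has to split across two bonds. C6-C4 breaks. C2-O7 breaks. C6-C2 rises to a double bond, and C4-O7 rises to a double bond. The hydroxyl group stays on C6 and ends on the new alkene. The whole reaction is `O=[C:4]1[O:7][CH2:2][CH:6]1O>>O[CH:6]=[CH2:2].O=[C:4]=[O:7]`.

Before any number, I note what a forecaster made of these structures alone. The forecaster reasoned that two sigma bonds have to be cleaved at once, so the climb should be costly. It reasoned that the carbon-oxygen bond is the weaker and more polar of the two. The forecaster pictured O7 taking up negative charge while C2 turns cationic. It thought that C6 with its hydroxyl group could feed into C2 through the growing pi bond. The forecaster therefore expected C2-O7 to go first and C6-C4 to follow. It judged that a fully charge-separated species would not be stable enough to sit in a well, so it expected one passage over one saddle point. The forecaster argued that the heat released and the amount of bond reorganisation should balance, so the saddle point should sit near the middle.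

Now I walk the path. I fix my conventions. On energies: unless something else is named, an energy here is an electronic energy at B3LYP-D3(BJ)/def2-SVP in the gas phase, and a barrier is counted from the minimum at the reactant end of the path. On bonds: bond orders are Wiberg bond orders in the IAO basis.

Where is the top, and where do the two ring bonds stand there? I look at the ring at that place: 47% into the stretch of the path in which the bonds change, the electronic energy at B3LYP-D3(BJ)/def2-SVP in the gas phase stands at 38.4 kcal/mol above the minimum at the reactant end of the path; C6-C4 is 1.75 Å long (bond order 0.56), C2-O7 is 2.11 Å long (0.26). The four reacting atoms form a ring of four atoms at this saddle point.

I commit to the height. The calculation gives a barrier in electronic energy above the minimum at the reactant end of the path at B3LYP-D3(BJ)/def2-SVP in the gas phase that comes to 38.4 kcal/mol. On the same geometry, a second treatment yields a barrier in electronic energy above the minimum at the reactant end of the path at ωB97M-V/def2-TZVP//B3LYP-D3(BJ)/def2-SVP in the gas phase that comes to 42.5 kcal/mol. As for the height, the blind forecast of 38.0 kcal/mol for the barrier in electronic energy above the minimum at the reactant end of the path at B3LYP-D3(BJ)/def2-SVP in the gas phase lies 0.4 kcal/mol under the calculated value and counts as a hit.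

Next question: where along the bond changes does this top sit? The blind forecast that the transition state would be central holds: judged by how far the bond changes have come, the transition state is central.

Which bond is further on there? I check the sequence along the whole path. Turning to the sequence: the forecast that C2-O7 would change before C6-C4 along the path holds: along the path C2-O7 changes before C6-C4.

Now I go on toward the products. What is left of the two ring bonds on the far side of the top? I look at the two fragments as they part: 75% into the stretch of the path in which the bonds change, the electronic energy at B3LYP-D3(BJ)/def2-SVP in the gas phase stands at 21.7 kcal/mol above the minimum at the reactant end of the path; C6-C4 is 2.01 Å long (bond order 0.20), C2-O7 is 2.27 Å long (0.04).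

One question remains. Does the path pause anywhere between the two ends? About the shape of the path, the blind forecast that the path would run in one stage holds: along the path the bonds change in one stage.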